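Which bonds between the labelled atoms are made and which are broken in the step `C[C@@:2]12[C@H](Oc3ccccc3)C[C@@H:9]([N:3]=[N:1]1)[N:6]=[N:8]2>>C[C:2]1=[N:1][N:3]=[CH:9]C[C@H]1Oc1ccccc1.[N:6]#[N:8]`? The step drawn here, read from left to right, is a retro-Diels-Alder loss of dinitrogen from the bridged adduct of an azine and an alkene or allene. Two bonds break, C2-N8 and N6-C9, and no new bond joins atoms that stand apart in the reactant. The reactant `C[C@:2]12[N:1]=[N:3][C@H:9](C[C@H]1Oc1ccccc1)[N:6]=[N:8]2` is a bridged bicyclic molecule with C2 and C9 as its bridgeheads. Three bridges span them: the nitrogen pair N1 and N3, the nitrogen pair N8 and N6, each drawn with a nitrogen-nitrogen double bond, and a two-carbon bridge made of a methylene group and a ring carbon that bears a phenoxy group. Two molecules stand on the product side. One of them, `C[C:2]1=[N:1][N:3]=[CH:9]C[C@H]1Oc1ccccc1`, is a six-membered ring of four carbons and two adjacent nitrogens, drawn with two carbon-nitrogen double bonds. The other, `[N:6]#[N:8]`, is dinitrogen, made of N6 and N8, the atoms of the former bridge. C2-N1 rises to a double bond, and C9-N3 rises to a double bond. N3-N1 drops to a single bond. N8-N6 rises to a triple bond. At the reacting atoms, C2 carries a methyl group and C9 carries a hydrogen. C2 and C9 are drawn as stereocentres in the reactant and as carbons of carbon-nitrogen double bonds in the product. Throughout this class one molecule becomes two; a single level serves throughout, B3LYP-D3(BJ)/def2-SVP in the gas phase, for geometries and harmonic frequencies too; a reaction energy here is the product side's energy less the reactant side's, taken between the separate, relaxed molecules of the two sides. The electronic reaction energy of this step, -32.6 kcal/mol, becomes -36.5 kcal/mol with zero-point energy: the correction amounts to -3.9 kcal/mol. Every vibration keeps some energy even at absolute zero, its zero-point energy; two molecules made from one have fewer vibrations together than the one had. Leaving the class aside and counting all 8,144 computed steps in which one molecule becomes two, none larger than 24 non-hydrogen atoms, around a median of -3.8 kcal/mol, four in five of the corrections lie from -5.0 kcal/mol to -2.4 kcal/mol; for any such step of a class not counted here: take 3.8 kcal/mol off its electronic reaction energy; margin 1.4 kcal/mol. In this class by itself 538 steps are counted: a median correction of -4.1 kcal/mol, with four in five from -4.4 kcal/mol to -3.8 kcal/mol; this step's own correction lies inside that range. The reaction energy with zero-point energy of a further step of this class is estimated by its electronic reaction energy less 4.1 kcal/mol, the margin being 0.3 kcal/mol, that range's farthest reach from its median; both margins are on the correction between the two kinds of energy, neither on the level's own error. For this step the count of molecules alone leads to -36.4 kcal/mol, the calculation to -36.5 kcal/mol: a gap of 0.1 kcal/mol, inside the count's margin of 1.4 kcal/mol. The class's rule yields -32.6 kcal/mol less 4.1 kcal/mol, that is -36.7 kcal/mol, and leaves 0.2 kcal/mol to the computed -36.5 kcal/mol: inside the class's margin of 0.3 kcal/mol; the nearer estimate is the coarser one.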